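The step under discussion is this one: `[CoH:1]<-1(<-[C-]#[O+])(<-[C-]#[O+])(<-[CH2:2]=[CH:4]1CO[C@H]1[C@H](O)[C@@H](CO)O[C@H]1n1c2c(nc1)c(N)ncn2)<-[C-:3]#[O+]>>[Co:1]([CH2:2][CH2:4]CO[C@@H]1[C@@H](O[C@H](CO)[C@H]1O)n1c2ncnc(c2nc1)N)(<-[C-:3]#[O+])(<-[C-]#[O+])<-[C-]#[O+]`

Read from the far end of the ligand, an adenine ring system is bonded through a ring nitrogen to a sugar ring, at the carbon that also carries the ring oxygen. The neighbouring ring carbon carries an ether oxygen, and the remaining ring positions hold a hydroxyl and a hydroxymethyl arm. From the ether oxygen a methylene leads to C4, which is double-bonded to the terminal C2, and this alkene sits on Co1, the metal that also bears H1. An arrow in the drawing shows a ligand atom that lends electrons to the metal, and arrows from neighbouring carbons stand together for one side-on hold. At the start Co1 carries three carbon monoxide ligands. On Co1, C3 starts opposite H1. The alkene starts lined up with the bond from Co1 to H1. In kind, the step is an insertion of an alkene into a cobalt-hydrogen bond that gives the linear alkyl. C4-H1 forms, and Co1-H1 and Co1-C4 pass into an agostic contact. The drawing leaves it out, but at the end H1 and C4 are still held by Co1, an agostic contact. The origin of structures and energies is a neural network potential, OrbMol v2; OrbMol v2 aims to copy ωB97M-V/def2-TZVPD, and a small network taught at this level on similar steps corrected both geometries and energies. The complex was taken as a singlet throughout.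

The forecaster saw the structures, the type of step, the method and a remark on the start, but no number. The forecaster read the ring closure on C4 as a bond to the metal, which made the ligand a monosubstituted alkene, with C2 the terminal methylene and C4 the inner carbon bearing the ether arm. It judged that delivering hydride to the substituted carbon cost a little more than in ethene, and that the ether oxygen beside C4 counted for little. The hydride's spherical orbital bonds easily in any direction, and with the alkene already in line the forecaster took the saddle to be low, while the strongly accepting carbonyls, C3 above all, weakened the metal-hydrogen bond further. For the unsaturated alkyl product it weighed the lost alkene hold against the new carbon-hydrogen bond and metal-carbon bond, allowed some recovery through an agostic contact or a weak touch of the ether oxygen, and settled on a moderately downhill step. A low barrier and a downhill step then implied an early saddle, with the metal-hydrogen bond only a little stretched and H1 still far from C4.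

What does the step cost? The scale is gas-phase electronic energy, from the starting minimum. The computation yields a barrier of 2.2 kcal/mol. A single initial conformer underlies the barrier. On the barrier the forecaster gave 7.0 kcal/mol, which is 4.8 kcal/mol too high. The second minimum sits 7.3 kcal/mol below the first. The guess for end minus start, -9.0 kcal/mol, came out 1.7 kcal/mol too low.

How far has H1 travelled at the top? C4-H1 is 1.60 Å at the top and 1.17 Å at the finish. For C4-H1 at the saddle the forecast stood at 1.72 Å, 0.12 Å too long. Co1-H1 reads 1.50 Å at the top, against 1.48 Å at the outset and 1.75 Å at the finish. For Co1-H1 in the transition structure the forecast was 1.53 Å, 0.03 Å too long. The angle C2-Co1-H1 is 88° at the top, and at the top the angle Co1-H1-C4 comes to 86°.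

What happens meanwhile in the framework around the metal? Co1-C4 passes from 2.21 Å at the outset to 2.13 Å at the top and to 2.22 Å at the finish. C4-C2 passes from 1.36 Å at the outset to 1.40 Å at the top and to 1.50 Å at the finish. At the top Co1-C2 is 2.07 Å, at the finish 1.96 Å.

What limits this reading? One barrier of the step, forward or back, is near the error of the method. Zero-point energy is not part of the electronic energies, and a hydrogen moves in this step. Forms with the ligands rearranged were not computed. This is one step of the cycle, from a complex taken as formed. The drawing fixed which carbon ends on cobalt, and the calculation did not choose it.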